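Which bonds have to be made and broken in `C/[CH:7]=[N+:3](/C)[O-:6].C1CC[C:9](=[S:2])C1>>C[C@@H:7]1[N:3](C)[O:6][C:9]2(CCCC2)[S:2]1`?

As drawn, from left to right, this step is a 1,3-dipolar cycloaddition of a nitrone to a thiocarbonyl group.

Two bonds are new on the product side: C7-S2 and O6-C9. No pair of atoms bonded on the left is parted on the right; C7-N3 drops to a single bond, and S2-C9 drops to a single bond.

The left side holds two molecules. The nitrone has a formal positive charge on N3 and a formal negative charge on O6, with a double bond between C7 and N3. Its carbon end, C7, bears a methyl group and one hydrogen, and N3 bears a second methyl group; as drawn, the two methyl groups stand on opposite sides of that double bond. The partner is cyclopentanethione, in which the ring carbon C9 carries no hydrogen and is doubly bonded to S2.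

The right side holds one molecule, with no formal charges. It has two rings of five atoms each, and they share the spiro centre C9. The new ring runs through C7, N3, O6, C9 and S2. C7 is a stereocentre, drawn in one configuration.

Throughout this class two molecules become one; everything here is at B3LYP-D3(BJ)/def2-SVP in the gas phase, the geometries and harmonic frequencies too; both reaction energies are taken between the separate, relaxed molecules of the two sides, the reactant side's energy being taken off the product side's. In electronic energy the reaction energy is -24.7 kcal/mol, with zero-point energy -21.3 kcal/mol: this step's correction comes to +3.4 kcal/mol. The correction is a change in zero-point energy, the energy that every vibration keeps even at absolute zero: where two molecules join, part of their translation and rotation turns into new vibrations, which add to the product side's zero-point energy. For the 22,029 computed steps of whatever class in which two molecules become one, the largest with 28 non-hydrogen atoms, the middle one of the corrections is +4.5 kcal/mol; four in five stay between +3.4 kcal/mol and +5.6 kcal/mol; a step of an unknown class can go by this: add 4.5 kcal/mol to its electronic reaction energy, give or take 1.1 kcal/mol. That margin comes from the classes counted, most of them cycloadditions, and holds less often outside them. Within the class, over 40 counted steps, the correction has its median at +3.5 kcal/mol; +2.9 kcal/mol to +4.0 kcal/mol holds four of five; this step's own correction lies inside that range. With the class known, add 3.5 kcal/mol to a further step's electronic reaction energy to get the one with zero-point energy, with a margin of 0.6 kcal/mol, as far as that range reaches from the median; the margins told here describe the correction's spread, not the reaction energy's accuracy. The coarser rule, worked on this step, gives -20.2 kcal/mol where the calculation has -21.3 kcal/mol: 1.1 kcal/mol apart, inside the coarser rule's margin of 1.1 kcal/mol. With the class known, -24.7 kcal/mol plus 3.5 kcal/mol comes to -21.2 kcal/mol, which leaves 0.1 kcal/mol to the computed -21.3 kcal/mol, inside the class's margin of 0.6 kcal/mol; here the class's rule comes nearer.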